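`CC(=O)O[C:1]1=[CH:5][CH:8]=[CH:2][C@@H:4]1[SiH3:9]`

A: The silyl group sits on C4, a ring carbon that also carries a hydrogen, and the ester group sits on the neighbouring ring atom C1. The step as drawn: `CC(=O)O[C:1]1=[CH:5][CH:8]=[CH:2][C@@H:4]1[SiH3:9]>>CC(=O)O[C@@:1]1([SiH3:9])[CH:5]=[CH:8][CH:2]=[CH:4]1`.

B: Which bonds change?

A: Si9-C1 forms and Si9-C4 breaks. C4-C2 rises to a double bond, C5-C8 rises to a double bond, C1-C5 drops to a single bond, and C8-C2 drops to a single bond.

A: As drawn, from left to right, this step is a [1,5]-sigmatropic shift of a silyl group around a cyclopentadiene ring.

B: What would one expect from the structures alone?

A: The forecaster pictured silicon bridging one ring edge, bonded in part to both C1 and C4. It reasoned that the long, polarizable bonds of silicon would make that bridge cheap. The forecaster expected two effects of the ester oxygen on the barrier to cancel: a mild cost from carbanion-like character at C1 and a weak attraction to the arriving silicon.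

B: And the far end of the step?

A: The forecaster reasoned that the reactant would give up the conjugation of the ester oxygen with the diene. It expected a geminal interaction of oxygen and silicon to give some energy back and a quaternary carbon to cost some. The forecaster concluded that the shift would run uphill.

B: Then let us have the energies.

A: Energies are given in electronic energy at ωB97M-V/def2-TZVP//B3LYP-D3(BJ)/def2-SVP in the gas phase, unless something else is named, and a barrier is counted from the reactant at its lowest located minimum.

B: How high is the saddle point?

A: The calculation gives a barrier in electronic energy above the reactant at its lowest located minimum at ωB97M-V/def2-TZVP//B3LYP-D3(BJ)/def2-SVP in the gas phase that comes to 14.1 kcal/mol.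

A: The blind forecast of 15.0 kcal/mol for the barrier in electronic energy above the reactant at its lowest located minimum at ωB97M-V/def2-TZVP//B3LYP-D3(BJ)/def2-SVP in the gas phase lies 0.9 kcal/mol over the calculated value and counts as a hit.

B: Now take the other kinds of energy in turn. What comes with zero-point energy?

A: The saddle point shows a barrier in electronic energy with zero-point energy above the reactant at its lowest located minimum at ωB97M-V/def2-TZVP//B3LYP-D3(BJ)/def2-SVP in the gas phase that comes to 14.0 kcal/mol. Next comes a barrier in enthalpy above the reactant at its lowest located minimum at ωB97M-V/def2-TZVP//B3LYP-D3(BJ)/def2-SVP in the gas phase that comes to 13.4 kcal/mol.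

B: What is the free energy of activation, in one line?

A: It is the climb on which the rate of a step depends, with thermal motion counted in. The harmonic treatment brings a barrier in free energy (harmonic, 1 atm) above the reactant at its lowest located minimum at ωB97M-V/def2-TZVP//B3LYP-D3(BJ)/def2-SVP in the gas phase that comes to 15.3 kcal/mol. Going from electronic energy to free energy (harmonic, 1 atm) at B3LYP-D3(BJ)/def2-SVP in the gas phase raises the barrier, counted from the reactant at its lowest located minimum, by 1.2 kcal/mol.

B: And the low modes?

A: Their treatment brings a barrier in free energy (low modes after Grimme, 1 atm) above the reactant at its lowest located minimum at ωB97M-V/def2-TZVP//B3LYP-D3(BJ)/def2-SVP in the gas phase that comes to 14.9 kcal/mol.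

B: The standard state?

A: The switch of standard state gives a barrier in free energy (harmonic, 1 M) above the reactant at its lowest located minimum at ωB97M-V/def2-TZVP//B3LYP-D3(BJ)/def2-SVP in the gas phase that comes to 15.3 kcal/mol. Its low-mode partner is a barrier in free energy (low modes after Grimme, 1 M) above the reactant at its lowest located minimum at ωB97M-V/def2-TZVP//B3LYP-D3(BJ)/def2-SVP in the gas phase that comes to 14.9 kcal/mol.

B: Does the path have a starting point of its own?

A: It does, at its reactant end. Counted from there, the step shows a barrier in electronic energy above the minimum at the reactant end of the path at ωB97M-V/def2-TZVP//B3LYP-D3(BJ)/def2-SVP in the gas phase that comes to 14.1 kcal/mol.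

B: Where does the step lead?

A: The path ends with a reaction energy of 6.1 kcal/mol in electronic energy between the minima at the two ends of the path at ωB97M-V/def2-TZVP//B3LYP-D3(BJ)/def2-SVP in the gas phase. The two sides show a reaction energy of 6.1 kcal/mol in electronic energy between the separate, relaxed molecules of the two sides at ωB97M-V/def2-TZVP//B3LYP-D3(BJ)/def2-SVP in the gas phase. The calculation also has a reaction energy of 7.6 kcal/mol in electronic energy between the minima at the two ends of the path at B3LYP-D3(BJ)/def2-SVP in the gas phase.

A: The blind forecast of 3.0 kcal/mol for the reaction energy in electronic energy between the separate, relaxed molecules of the two sides at ωB97M-V/def2-TZVP//B3LYP-D3(BJ)/def2-SVP in the gas phase lies 3.1 kcal/mol under the calculated value.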